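Start with the groups around the reacting atoms in `C/[C:9](C[C@H:7](C)[CH:4]=O)=[N:3]\O`: C9 is an oxime carbon carrying a methyl group and a methylene group, and its double bond runs to N3, which bears a hydroxyl group. The methylene group links C9 to C7, a stereocentre that bears a methyl group, a hydrogen and the aldehyde carbon C4. The drawn product is `C[C@@:9]1([N:3](O)[CH:4]=O)C[C@@H:7]1C`. Sorted by what happens to the bonds, this step stands with steps that start from one molecule, from a public data set, recomputed alike, in which likewise a carbon-carbon bond forms, a carbon-nitrogen bond forms, a carbon-carbon bond breaks and a carbon-nitrogen double bond becomes a single bond. In the steps of one class the same bonds change and the same ones share an atom; the members have at most 10 non-hydrogen atoms. Here C7-C9 forms, C4-N3 forms, C7-C4 breaks, and C9-N3 drops to a single bond. At the saddle point the reacting atoms C4, N3, C9 and C7 form a ring of four atoms. New in the product is a three-membered ring of C7, C9 and the methylene carbon. C9 now bears a methyl group and N3 beside its two ring bonds, and C7 bears a methyl group and a hydrogen beside its own. N3 now carries the hydroxyl group and C4, and C4 with its hydrogen and carbonyl oxygen is a formyl group on nitrogen. Both ring carbons C7 and C9 are drawn as stereocentres. Geometries from B3LYP-D3(BJ)/def2-SVP; on them electronic energies in the gas phase, barriers from the minimum at the reactant end of the path. This step's barrier is 74.1 kcal/mol at B3LYP-D3(BJ)/def2-SVP and 73.8 kcal/mol at ωB97M-V/def2-TZVP: it moves by -0.3 kcal/mol. For that change the class's median is -0.3 kcal/mol over 101 steps computed alike; eight of ten lie between -3.8 kcal/mol and +4.2 kcal/mol; this step lies inside that span. A small median move, -0.3 kcal/mol: the allowance is what to mind; for a next step computed alike expect the barrier at ωB97M-V/def2-TZVP within 4.5 kcal/mol of its barrier at B3LYP-D3(BJ)/def2-SVP plus the class's median: the sum lay that near in eight of ten or more of the steps counted. On this step itself the barrier at B3LYP-D3(BJ)/def2-SVP lies 0.3 kcal/mol from the one at ωB97M-V/def2-TZVP; the median added brings it to 73.8 kcal/mol, 0.0 kcal/mol away: within the allowance. This step is itself among the 101 steps counted.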